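Notes on this step, straight from the drawing, `C[N:2]([SiH3:7])[C:9](c1ccc(F)cc1)=[O:5]>>C/[N:2]=[C:9](\c1ccc(F)cc1)[O:5][SiH3:7]`: N2 bears a methyl group and a silyl group whose silicon is Si7, with three hydrogens on it, and its third bond is to C9. C9 is a carbonyl carbon, double-bonded to O5 and attached to a benzene ring that has fluorine para to that attachment. As drawn, from left to right, this step is a 1,3-shift of a silyl group from nitrogen to oxygen. The left molecule is an amide of para-fluorobenzoic acid, with the methyl and silyl groups both on its nitrogen, and O5 has C9 as its sole partner. The right molecule is its isomer, a silyl imidate: N2 has just the methyl group and C9 as neighbours, and O5 links C9 to Si7. The new bond on the product side is Si7-O5, and the one gone is Si7-N2. N2-C9 rises to a double bond. C9-O5 drops to a single bond. N2, C9 and O5 make a three-atom chain, with Si7 on the nitrogen end on the left and on the oxygen end on the right. The drawing fixes the new carbon-nitrogen double bond with the methyl group and the ring on the same side. Each reaction energy is taken between the reactant and the product, each at its lowest located minimum; the geometries come from B3LYP-D3(BJ)/def2-SVP and stay the same at both levels; all energies are electronic energies in the gas phase. At B3LYP-D3(BJ)/def2-SVP this step's reaction energy is 4.7 kcal/mol; at ωB97M-V/def2-TZVP it is 3.1 kcal/mol: a shift of -1.6 kcal/mol. Among the 198 steps counted for this class, the shift has a median of -1.7 kcal/mol, eight of ten from -2.9 kcal/mol to -1.3 kcal/mol; this step, one of those counted, lies inside that span. On a further step of the class, its reaction energy at B3LYP-D3(BJ)/def2-SVP less 1.7 kcal/mol stands for the one at ωB97M-V/def2-TZVP, usually to within 1.2 kcal/mol (how far the span above reaches from its median); it is the shift's spread that the margin measures: how near either level comes to the true value is another matter. For this step the rule yields 4.7 kcal/mol less 1.7 kcal/mol, that is 3.0 kcal/mol; at ωB97M-V/def2-TZVP the calculation gives 3.1 kcal/mol; the difference, 0.1 kcal/mol, is inside the margin.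

How often such an estimate holds was counted on some computed cases of the class; for further cases it may hold less often.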